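Note to self, for when I come back to this step: start from the drawing, `C=C/[CH:9]=[N+:5](/C)[O-:2].CCOC[C:1]#[CH:3]>>C=C[C@H:9]1[N:5](C)[O:2][C:1](COCC)=[CH:3]1`. On the left-hand molecule, C9 carries a vinyl group and one hydrogen, and it is double-bonded to N5. N5 carries a methyl group and O2, with a formal plus charge on N5 and a formal minus charge on O2. On the other molecule, C1 carries the ethoxymethyl group and C3 is the terminal carbon, with one hydrogen.

The step drawn here, read from left to right, is a 1,3-dipolar cycloaddition of a nitrone to an alkyne.

Two bonds form: C9-C3 and O2-C1. C9-N5 drops to a single bond, and C3-C1 is drawn triple on the left and double on the right. The product holds a ring of five atoms, closed through C9, N5, O2, C1 and C3, with the vinyl group still on C9 and the ethoxymethyl group still on C1. At the saddle point the reacting atoms form a ring of five atoms.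

The saddle point and the minima on both sides were optimised at B3LYP-D3(BJ)/def2-SVP. The levels B3LYP/6-31G(d) and B3LYP-D3(BJ)/6-31G(d) are single points on those geometries. Unless something else is named, an energy here is an electronic energy at B3LYP-D3(BJ)/def2-SVP in the gas phase and a barrier is counted from the separated molecules.

So what are the open questions? How far does each single-point level sit from the geometry's own level for this barrier, and in which direction? And how high is the barrier at each of the three?

Shifts come first, starting with the level that carries no D3(BJ) in its name. In electronic energy in the gas phase, the change from B3LYP-D3(BJ)/def2-SVP to B3LYP/6-31G(d)//B3LYP-D3(BJ)/def2-SVP raises the barrier, counted from the separated molecules, by 6.2 kcal/mol. Now the other single-point level. In electronic energy in the gas phase, the change from B3LYP-D3(BJ)/def2-SVP to B3LYP-D3(BJ)/6-31G(d)//B3LYP-D3(BJ)/def2-SVP moves the barrier, counted from the separated molecules, by 0.9 kcal/mol: the two values count as about the same.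

Next, the barriers themselves. With the saddle point and the minima on both sides kept as optimised at B3LYP-D3(BJ)/def2-SVP, the barrier in electronic energy above the separated molecules in the gas phase comes to 9.0 kcal/mol at B3LYP-D3(BJ)/def2-SVP, 15.2 kcal/mol at B3LYP/6-31G(d) and 8.1 kcal/mol at B3LYP-D3(BJ)/6-31G(d).

What about the energy of the whole step, from the separate molecules to the product, at these levels? The calculation starts with a -44.3 kcal/mol reaction energy at B3LYP-D3(BJ)/def2-SVP in the gas phase, in electronic energy, between the separate, relaxed molecules of the two sides. Next comes a -39.5 kcal/mol reaction energy at B3LYP/6-31G(d)//B3LYP-D3(BJ)/def2-SVP in the gas phase, in electronic energy, between the separate, relaxed molecules of the two sides. The last entry is a -46.0 kcal/mol reaction energy at B3LYP-D3(BJ)/6-31G(d)//B3LYP-D3(BJ)/def2-SVP in the gas phase, in electronic energy, between the separate, relaxed molecules of the two sides.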